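`[Rh+:1]<-1<-2<-3<-4([O:4]C(=[O:5])C)([N:2](OC)C(=O)c5[cH:6]c(n[nH]5)-c5ccc(CC)cc5)<-[c]5(C)[c]4([c]3(C)[c-]1([c]52C)C)C`

Both sides of the step keep the ring of methyl-bearing carbons on rhodium, the bond from Rh1 to N2 of the methoxyamide, and the ethylphenyl group on the pyrazole. The step reads: `[Rh+:1]<-1<-2<-3<-4([O:4]C(=[O:5])C)([N:2](OC)C(=O)c5[cH:6]c(n[nH]5)-c5ccc(CC)cc5)<-[c]5(C)[c]4([c]3(C)[c-]1([c]52C)C)C>>[Rh+:1]<-1<-2<-3<-45(<-[O:4]=C([OH:5])C)([c:6]6c(n[nH]c6C([N:2]5OC)=O)-c5ccc(cc5)CC)<-[c-]5([c]4([c]1([c]3([c]25C)C)C)C)C`

The step is a metalation of an aromatic carbon by rhodium, with the proton passed to a bound carboxylate. In the drawing Rh1-C6 and H6-O5 form while C6-H6 breaks. Energies and geometries were obtained with OrbMol v2 (a neural network potential). The ligands on Rh1 at the start include pentamethylcyclopentadienyl and acetate. O4 holds the acetate on Rh1, O5 is its other oxygen, and the final form keeps acetic acid on the metal through O4. The charges drawn on the metal and on its ring cancel, and the complex is neutral. At the start C6 is within reach of Rh1, a contact that is not drawn. The new Rh1-C6 bond completes a metallacycle of Rh1, N2, the amide carbon, the adjacent pyrazole carbon and C6.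

The forecaster saw the kind of step, the drawing and a short note on the start, and no number. It took the free carbonyl oxygen O5 as the internal base and, with C6 already leaning towards Rh1, judged the start pre-organised, with little reorganisation left to pay. The electron-rich ring on the metal and rhodium's cationic character were to stabilise positive charge building on the electron-rich pyrazole carbon, which pointed to an early, electrophilic-flavoured saddle point and a modest barrier. Against this it set the outward splay of the azole's exocyclic bonds, which strained the forming metallacycle, and the pressure of the methyl groups, and it let both push the barrier up somewhat. It pictured H6 shared at the saddle point, with C6-H6 stretched well past its normal length and Rh1-C6 nearly formed but still long. For the overall energy it weighed a strong metal-aryl bond and a bound acetic acid against the stronger metal-acetate bond and the carbon-hydrogen bond, and it found that gain and loss nearly cancelled. Ring strain offset any help from a hydrogen bond, so it settled on a roughly thermoneutral step, slightly uphill.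

OrbMol v2 was fitted to ωB97M-V/def2-TZVPD; a small network taught at this level on similar steps corrected its electronic energies. Zero-point energy is left out of the electronic energies, and a hydrogen moves in this step. The measure is gas-phase electronic energy, from the starting form. The calculation yields a climb of 14.5 kcal/mol to the saddle point. The path started from one initial conformer. The barrier starts from the form with one free carboxylate arm, not from the chelate. On the barrier the forecaster offered 13.0 kcal/mol, which is 1.5 kcal/mol too low. The end lies 5.5 kcal/mol above the start. The profile also holds an activation barrier of 9.0 kcal/mol for the way back. On the end minus the start the forecaster said 1.0 kcal/mol, which is 4.5 kcal/mol too low.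

Rh1-C6 is 2.48 Å in the starting form, 2.19 Å at the top of the barrier and 2.04 Å in the final form. On Rh1-C6 in the transition structure the forecaster named 2.22 Å, which is 0.03 Å too long. C6-H6 passes from 1.08 Å in the starting form to 1.38 Å at the top of the barrier. On C6-H6 in the transition structure the forecaster said 1.37 Å, which is 0.01 Å too short. H6-O5 runs from 1.25 Å at the top of the barrier to 0.99 Å in the final form, and at the top of the barrier the angle C6-H6-O5 comes to 174°. Rh1-O4 comes to 2.13 Å at the top of the barrier, against 2.08 Å in the starting form and 2.20 Å in the final form. Rh1-N2 goes from 2.05 Å through 2.06 Å at the top of the barrier to 2.07 Å, while the angle O4-Rh1-C6 is 97° at the top of the barrier.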